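`C[SiH:2](C)[CH2:4][C:3](C1CCCC1)=[O:5]>>C[SiH:2](C)[O:5][C:3](C1CCCC1)=[CH2:4]`

`C[SiH:2](C)[CH2:4][CH:3]=[O:5]>>C[SiH:2](C)[O:5][CH:3]=[CH2:4]`

The two reactions shown share their class: either one, taken from left to right as drawn, is a 1,3-shift of a silyl group from carbon to oxygen.

The one change between the two structures: C3 carries a cyclopentyl group in the cyclopentyl member and a hydrogen atom in the hydrogen member. Left-hand side of the cyclopentyl member: a ketone, with C3 double-bonded to O5 and single-bonded to C4, a methylene carbon. C4 is also bonded to Si2, a silicon bearing two methyl groups and one hydrogen atom. Left-hand side of the hydrogen member: an aldehyde, with the same connections among C3, O5, C4 and Si2. Right-hand side of each member: a silyl enol ether, with Si2 bonded to O5, O5 bonded to C3, and C4 now a methylene end double-bonded to C3. The bond changes are the same in both members. Si2-O5 forms, and it is a bond the left-hand side lacks. Si2-C4 breaks, so the right-hand side has none. As drawn, C4-C3 rises to a double bond and C3-O5 drops to a single bond. Now the changed group: on both sides it sits on C3, an atom whose bonds change, two bonds from C4 and from O5, and three bonds from Si2.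

The reaction energies compared come from the single level B3LYP-D3(BJ)/def2-SVP, for the gas phase; two reaction energies within 1.0 kcal/mol of each other are too close to call; otherwise the more negative one is named as the lower; neither kind of energy has structures of its own: structures and harmonic frequencies are those of B3LYP-D3(BJ)/def2-SVP; for both members the reaction energy is taken between the reactant and the product, each at its lowest located minimum, right-hand side less left-hand side; free energy is meant at 298.15 K, with each molecule as an ideal gas at 1 atm. Taken in electronic energy, the reaction energy is -7.1 kcal/mol in the cyclopentyl member's case and -9.5 kcal/mol in the hydrogen member's; the two differ by 2.4 kcal/mol, with the hydrogen member the lower. In free energy the cyclopentyl member shows a reaction energy of -6.8 kcal/mol, the hydrogen member one of -8.8 kcal/mol: the hydrogen member is lower in reaction energy by 2.0 kcal/mol. Run the hydrogen member's reaction forwards and the cyclopentyl member's backwards, on paper: the energy of that exchange is the hydrogen member's reaction energy less the cyclopentyl member's. The shifts from electronic energy to free energy are +0.3 kcal/mol (the cyclopentyl member) and +0.7 kcal/mol (the hydrogen member); the difference between the two changes by 0.4 kcal/mol, from -2.4 kcal/mol to -2.0 kcal/mol. Within the class (196 counted pairs from 185 reactions), a reaction energy shifts by 0.5 kcal/mol in the median, a difference by 0.6 kcal/mol (sizes only); eight in ten differences change by 1.2 kcal/mol at most; of 145 pairs with a lower member in electronic energy, that member is still the lower in free energy in 136, the other one in none, and the call is too close in 9; this pair is part of that count. In the case of one more pair from this class, the difference in free energy can be put equal to the one in electronic energy, a rule that is off by 1.2 kcal/mol or less eight times out of ten; of the 145 ranked pairs the ranking survives in 136; single reaction energies are shifted no more than differences in this class: 0.5 kcal/mol against 0.6 kcal/mol in the median; agreement between the two settings is counted; the accuracy of the harmonic treatment is a separate matter. For this pair the rule is off by 0.4 kcal/mol, a miss within the 1.2 kcal/mol that covers eight pairs in ten; the ranking is the same both times: the hydrogen member lies lower in electronic energy and in free energy.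

How often such an estimate holds was counted on some computed cases of the class; for further cases it may hold less often.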